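On seeing `C[C:5]#[N+:2][S-:1].CC(C)(C)[C:4]#[CH:9]>>CC(C)(C)[c:4]1[s:1][n:2][c:5](C)[cH:9]1`, the forecaster thought of a reactive, electron-rich dipole meeting a simple alkyne. As drawn, from left to right, this step is a 1,3-dipolar cycloaddition of a nitrile sulfide to an alkyne. Partner A is `C[C:5]#[N+:2][S-:1]`, which bears S1, N2 and C5, and partner B is `[CH:9]#[C:4]C(C)(C)C`, which bears C4 and C9.

What can be read from the drawing alone? S1 and C5 are the two ends of partner A, with N2 between them and the methyl group on C5. Partner B carries the tert-butyl group on C4 and a hydrogen on C9. Two bonds form, C5-C9 and S1-C4, and the product is a five-membered ring. Three things remain to be known, and the drawing settles none of them: how high the climb is, how long the forming bonds are at the saddle point, and what that saddle point looks like.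

Take the height. The forecaster reasoned that the frontier orbitals of this dipole should lie close to those of a simple alkyne. It concluded that the barrier should be low.

Take the lengths. The forecaster reasoned that C5-C9 would join two small atoms and should be the more advanced bond. It expected S1-C4 to lag because that bond would involve large, soft sulfur and the contact with the tert-butyl group.

And the look of the saddle point? The forecaster argued that a new ring would form from a high-energy dipole and that the step should release much energy. It reasoned that such a step with a low barrier should have an early transition state. Both forming bonds should still be long and the triple bonds only slightly bent.

Each of these claims now needs its number. Height comes first, and a height has meaning only once its terms are fixed. Barriers are counted from the separated molecules; unless something else is named they are given in electronic energy with zero-point energy, in the gas phase, at ωB97M-V/def2-TZVP//B3LYP-D3(BJ)/def2-SVP. A first figure is a barrier of 6.2 kcal/mol in electronic energy above the separated molecules at B3LYP-D3(BJ)/def2-SVP in the gas phase. The reference barrier is a barrier of 12.1 kcal/mol in electronic energy with zero-point energy above the separated molecules at ωB97M-V/def2-TZVP//B3LYP-D3(BJ)/def2-SVP in the gas phase. The blind forecast of 10.0 kcal/mol for the barrier in electronic energy with zero-point energy above the separated molecules at ωB97M-V/def2-TZVP//B3LYP-D3(BJ)/def2-SVP in the gas phase was 2.1 kcal/mol too low.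

Does anything stand between the two sides along the way? The path runs in one stage, through a saddle point with a single imaginary frequency of 370i cm-1. What waits at the end of that path? Next comes a reaction energy of -80.4 kcal/mol in electronic energy with zero-point energy between the separate, relaxed molecules of the two sides at ωB97M-V/def2-TZVP//B3LYP-D3(BJ)/def2-SVP in the gas phase. What does reaching the saddle point cost each partner? The electronic distortion energy of partner B at B3LYP-D3(BJ)/def2-SVP in the gas phase, 8.1 kcal/mol, is smaller than that of partner A, 11.6 kcal/mol. What do the distorted partners get in return? Set against those costs stands an electronic interaction energy of -13.4 kcal/mol between the two distorted partners at the transition state at B3LYP-D3(BJ)/def2-SVP in the gas phase.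

Energy is one side of the account, and geometry is the other. Two lengths were asked for, so they have to be looked at one bond at a time. The optimised structure has C5-C9 at 2.23 Å at the transition state. The forecast of 2.25 Å for C5-C9 was 0.02 Å too long, which counts as a hit. For the contact at sulfur, the computed geometry shows S1-C4 at 2.99 Å. The forecast of 2.55 Å for S1-C4 was 0.44 Å too short.

A length needs a yardstick. The end of the path supplies one, with C5-C9 at 1.44 Å at the product end of the path and S1-C4 at 1.74 Å. Which atoms move in the imaginary mode? C5-C9 makes up 85% of the stretching of the two forming bonds in the imaginary mode, and S1-C4 makes up 15% of the stretching of the two forming bonds in the imaginary mode.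

How much bond is actually present at the saddle point? By bond order is meant the Wiberg bond order in the IAO basis, by charge the IAO charge, at B3LYP-D3(BJ)/def2-SVP. The calculation assigns a bond order of 0.25 for C5-C9 at the transition state and a bond order of 0.18 for S1-C4. The bonds drawn as triple in the two partners stand at a bond order of 2.22 for C5-N2 and a bond order of 2.63 for C9-C4. How far is that on the way to the product? C5-C9 has covered 20% of the way to its product bond order, and S1-C4 has covered 15% of the way to its product bond order. The two forming bonds have made 18% of their change in bond order on average. The blind forecast that the transition state would be early holds: the saddle point is early.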